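`C=[CH:9][N:7](C)C.N/[N:5]=[CH:2]/N`

Ring to keep in mind: four reacting atoms, C9, C2, N5 and N7, make up a ring of four at the saddle point of this step: `C=[CH:9][N:7](C)C.N/[N:5]=[CH:2]/N>>C=[CH:9][CH:2](N)[N:5](N)[N:7](C)C`. The class of this step gathers steps that start from two molecules, drawn from a public data set and recomputed at one level, in each of which, as here, a carbon-carbon bond forms, a nitrogen-nitrogen bond forms, a carbon-nitrogen bond breaks and a carbon-nitrogen double bond becomes a single bond. The sorting looks at the changing bonds and at which of them share an atom, at nothing beyond in the molecules; the members hold up to 10 non-hydrogen atoms.

Left-hand molecule: a vinyl group on a dimethylamino nitrogen. C9 is the inner vinyl carbon. It carries one hydrogen and a double bond to the methylene end, and its single bond to N7 joins the vinyl group to the nitrogen. N7 carries the two methyl groups and has no hydrogen. Right-hand molecule: an open chain that reads nitrogen, carbon, nitrogen, nitrogen, with an amino group at each end. C2 stands between two nitrogens, its amino nitrogen and N5, and carries one hydrogen. It is double-bonded to N5, and N5 carries the other amino group. Both molecules are neutral as drawn.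

Round the ring: C9-C2 forms, C2-N5 drops to a single bond, N7-N5 forms, N7-C9 breaks. New in the product: C2 now bears the vinyl group through C9, beside its amino group and hydrogen, while N5 bears the dimethylamino nitrogen beside its amino group. N7 now bears its two methyl groups and N5.

B3LYP-D3(BJ)/def2-SVP, gas phase, for energies, geometries and harmonic frequencies alike; in this class two molecules meet at the saddle point, and both barriers count from the separated molecules. At absolute zero the vibrations still hold energy, the zero-point energy; its change up to the saddle point corrects the electronic barrier. This step's barrier goes from 71.7 kcal/mol in electronic energy to 72.0 kcal/mol with zero-point energy: by +0.3 kcal/mol. The class is counted over 44 steps: their median correction is +0.7 kcal/mol, and four in five of them fall between 0.0 kcal/mol and +1.3 kcal/mol; the step told here lies inside that range. On a further step of the class add 0.7 kcal/mol to the electronic barrier and keep a margin of 0.7 kcal/mol: that held in at least four of five counted steps. For this step the sum is 72.4 kcal/mol, the computed barrier 72.0 kcal/mol: a gap of 0.4 kcal/mol, inside the margin.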